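`C[Se@@:5](=[O:4])[C:7]1([CH3:1])CCCCCC1`

H1-O4 has to form, and H1-C1 and C7-Se5 have to break, in `C[Se@@:5](=[O:4])[C:7]1([CH3:1])CCCCCC1>>C[Se:5][OH:4].C1CCC[C:7](=[CH2:1])CC1`. As drawn, from left to right, this step is a selenoxide syn elimination.

Now read the drawing with me. What does Se5 carry? It has a methyl group, O4 through a double bond, and C7. And what sits on C7? It is a ring atom, and it also bears C1, a methyl carbon, which holds H1 and two further hydrogens. Count the carbons of the ring and you reach seven. As the drawing shows, O4 takes H1 from C1, Se5-O4 drops to a single bond, and C1-C7 rises to a double bond.

That leaves you with some open questions. How long are the reacting bonds at the saddle point? How far has each one come? Which atoms change their charge? And how high is the climb?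

Start with the geometry. The saddle point has a single imaginary frequency of 835i cm-1, and its structure shows 1.35 Å for H1-O4 and 1.28 Å for H1-C1 and 2.59 Å for C7-Se5 at the transition state. Now go back to the start of the path: there you find H1-C1 at 1.10 Å at the reactant end of the path and C7-Se5 at 2.05 Å. How do H1 and Se5 stand to each other about C1-C7? The structure has an angle H1-C1-C7-Se5 of -6° at the transition state.

Next, how far has each bond come? The bond orders are of Wiberg's kind, in the IAO basis and the charges are IAO charges, at B3LYP-D3(BJ)/def2-SVP. The saddle point has H1-O4 with a bond order of 0.35 at the transition state, H1-C1 with a bond order of 0.55 and C7-Se5 with a bond order of 0.39. What about the carbon-carbon link? It shows C1-C7 with a bond order of 1.30. Now put each bond on its own scale: H1-O4 stands at 42% of its change in bond order, H1-C1 stands at 43% of its change in bond order and C7-Se5 stands at 50% of its change in bond order. What about the two bonds to H1? At the transition state, H1-C1 and H1-O4 are about equally far along, and along the path H1-C1 and H1-O4 change together. Where between reactant and product are you, then? The three forming and breaking bonds have made 45% of their change in bond order on average at the transition state, and the saddle point is central.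

What happens to the charge at the two ends of C7-Se5? Se5 has a charge of 1.04 e on Se5 at the reactant end of the path, and then a charge of 0.65 e on Se5 at the transition state. C7 has a charge of -0.08 e on C7 at the reactant end of the path, and then a charge of 0.06 e on C7 at the transition state.

Does anything interrupt the journey? The path runs in one stage. Now for the height of the climb. What follows is electronic energy at ωB97M-V/def2-TZVP on geometries from B3LYP-D3(BJ)/def2-SVP in the gas phase, with each barrier counted from the minimum at the reactant end of the path, wherever nothing else is named. The calculation gives a barrier of 25.5 kcal/mol at ωB97M-V/def2-TZVP//B3LYP-D3(BJ)/def2-SVP in the gas phase, in electronic energy, above the minimum at the reactant end of the path. And where does the step end? It ends with a -3.9 kcal/mol reaction energy at ωB97M-V/def2-TZVP//B3LYP-D3(BJ)/def2-SVP in the gas phase, in electronic energy, between the minima at the two ends of the path.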